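`CO[C@H:6]1[CH:1]=[C:3](C(=O)N(C)C)[C:8]1=O>>CO/[CH:6]=[CH:1]/[C:3](C(=O)N(C)C)=[C:8]=O`

`CO[C@H:6]1[CH:1]=[C:3](C2CC2)[C:8]1=O>>CO/[CH:6]=[CH:1]/[C:3](C1CC1)=[C:8]=O`

Read from left to right, both reactions drawn here are of one class: each is an electrocyclic ring opening of a cyclobutenone to a vinylketene.

Both reactions share the same four-membered ring and the same reacting atoms. The ring runs C6, C1, C3, C8: C8 is the ketone carbon, C1 and C3 are joined by the ring's double bond, and C6 is a saturated ring carbon that carries a methoxy group and one hydrogen. In the dimethylcarbamoyl member and the cyclopropyl member alike, C8-C6 breaks and the ring opens; no bond forms between atoms that were apart. C3-C1 drops to a single bond, while C1-C6 and C8-C3 each rise to a double bond. The one group that is changed sits on C3. In the dimethylcarbamoyl member it is an amide group joined to C3 through its carbonyl carbon, with two methyl groups on nitrogen; in the cyclopropyl member it is a three-membered carbon ring joined to C3 through one ring carbon. C3 is itself a reacting atom, and it is bonded to C8, one end of the bond that breaks. Each product is an open chain: the methoxy group stands on C6, C1-C6 is drawn as a trans double bond, and C3 carries the changed group and the ketene unit formed by C8 and its oxygen.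

Two barriers that lie 1.0 kcal/mol or less apart count as too close to call; every barrier below is an electronic energy at B3LYP-D3(BJ)/def2-SVP; both members' barriers are counted from the reactant at its lowest located minimum; the geometries come from the gas phase for both media. In the gas phase the barrier is 20.2 kcal/mol for the dimethylcarbamoyl member and 22.3 kcal/mol for the cyclopropyl member: the dimethylcarbamoyl member has the lower barrier, by 2.1 kcal/mol. In a conductor-like polarizable continuum model of toluene, the dimethylcarbamoyl member has a barrier of 19.7 kcal/mol and the cyclopropyl member one of 22.5 kcal/mol: the dimethylcarbamoyl member has the lower barrier, by 2.8 kcal/mol. Between the gas phase and the conductor-like model of toluene the two barriers move by -0.5 kcal/mol (the dimethylcarbamoyl member) and +0.2 kcal/mol (the cyclopropyl member); with its sign, as the cyclopropyl member's barrier less the dimethylcarbamoyl member's, the gap reads +2.1 kcal/mol and then +2.8 kcal/mol: a move of 0.7 kcal/mol. Across 350 counted pairs of 307 reactions in this class, the same change of medium moves a barrier by 0.8 kcal/mol in the median and a pair's gap by 0.2 kcal/mol, sizes without sign; eight of ten gaps move by 0.4 kcal/mol or less; 237 of the pairs have a gap that is called in the gas phase: in the conductor-like model of toluene the order is kept in 224 of these, turned round in none and too close to call in 13; this pair is among those counted. For a further pair of this class, the gap in the gas phase stands for the gap in the conductor-like model of toluene, give or take 0.4 kcal/mol in eight cases of ten; the barriers themselves move at least twice as far: 0.8 kcal/mol in the median against 0.2 kcal/mol; these numbers leave aside how near the continuum model comes to the truth. This pair's own move of the gap, 0.7 kcal/mol, lies beyond the 0.4 kcal/mol that covers eight cases of ten; the dimethylcarbamoyl member has the lower barrier in the gas phase and in the conductor-like model of toluene alike: the order holds.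

How often such an estimate holds was counted on some computed cases of the class; for further cases it may hold less often.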